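In the reactant `C[C@:2](O)([CH:4]=O)[C:1](O)=[O:3]`, the carbon C2 carries four different groups: a methyl group, a hydroxyl group, the formyl group whose carbon is C4, and the carboxylic acid group whose carbon is C1. The doubly bonded oxygen of that acid group is O3. In the product `C/[C:2](O)=[C:1](/O)[O:3][CH:4]=O` the formyl carbon is attached to O3, and the acid carbon has become one end of a carbon-carbon double bond that bears a hydroxyl group at each end. Reading the two drawings against each other, C4-O3 forms and C2-C4 breaks. C2-C1 rises to a double bond, and C1-O3 drops to a single bond. The atoms C2, C1, O3 and C4 make up a ring of four atoms at the transition state, so the step is a shift of the formyl group from carbon to oxygen across the C2, C1, O3 unit.

What would one expect from these structures alone? The forecaster reasoned that a shift through so small a ring should need polar character. It pictured O3 as a nucleophile attacking the formyl carbon, whose own oxygen could take up electron density. The forecaster expected the link from C4 to O3 to be made ahead of the loss of the link from C2 to C4, with C2 expected to pass its developing negative character into the acid framework. The forecaster thought the whole event would still pass through a single transition state with nothing like an intermediate on the way. The forecaster judged the product to be the poorer arrangement of the two, and it reasoned that the transition state should therefore lie late. A costly ring, an unfavourable orbital topology and a poorer product should, in the forecaster's view, make the barrier high.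

Following the computed path from the reactant end calls for two conventions. On energies, unless something else is named, an energy here is an electronic energy at B3LYP-D3(BJ)/def2-SVP in the gas phase, and a barrier is counted from the minimum at the reactant end of the path. On the electronic descriptors, the bond orders are of Wiberg's kind, in the IAO basis and the charges are IAO charges.

The place to look on the way up is the formyl carbon and its two partners, C2 and O3: 25% into the stretch of the path in which the bonds change, the electronic energy at B3LYP-D3(BJ)/def2-SVP in the gas phase stands at 33.3 kcal/mol above the minimum at the reactant end of the path; C4-O3 is 2.34 Å long (bond order 0.08), C2-C4 is 1.93 Å long (0.61). Where along this stretch does the energy peak? In the calculation the transition state comes at 54% of the stretch of the path in which the bonds change. Regarding that position, the blind forecast that the transition state would be late does not hold: judged by how far the bond changes have come, the transition state is central.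

Beyond the top, the same two contacts of C4 are again what to inspect: 74% into the stretch of the path in which the bonds change, the electronic energy at B3LYP-D3(BJ)/def2-SVP in the gas phase stands at 39.6 kcal/mol above the minimum at the reactant end of the path; C4-O3 is 1.46 Å long (bond order 0.83), C2-C4 is 2.46 Å long (0.07). A sharper reading of the sequence comes from the point at which each bond is midway through its change. For the bond that is made, C4-O3 is half changed at 61% of the stretch of the path in which the bonds change; for the bond that is given up, C2-C4 is half changed at 37% of that stretch. The blind forecast that C4-O3 would change before C2-C4 along the path does not hold: along the path C2-C4 changes before C4-O3. As to the number of stages, the forecast that the path would run in one stage holds: the path has a single stage.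

There remains the height of the climb. The path itself has a barrier in electronic energy above the minimum at the reactant end of the path at B3LYP-D3(BJ)/def2-SVP in the gas phase that comes to 52.9 kcal/mol. A single-point treatment on the same geometries yields a barrier in electronic energy above the minimum at the reactant end of the path at ωB97M-V/def2-TZVP//B3LYP-D3(BJ)/def2-SVP in the gas phase that comes to 54.9 kcal/mol. On the size of the barrier, the blind forecast of 45.0 kcal/mol for the barrier in electronic energy above the minimum at the reactant end of the path at B3LYP-D3(BJ)/def2-SVP in the gas phase came out 7.9 kcal/mol too low.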